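What can be read off the drawing before any energy is known? The diene `C[C:2]1=[CH:7]C[CH:8]=[CH:5]1` is a five-membered ring that carries a methyl group on C2, an inner carbon of the four-carbon unit C7, C2, C5, C8. Its ends, C7 and C8, each bear one hydrogen and are tied together by a methylene bridge. In the partner `[CH2:1]=[CH:3]C=O` the aldehyde group sits on C3, and C1 is a plain methylene end. Two bonds form, C7-C3 and C8-C1. C7-C2 and C5-C8 each drop to a single bond, C3-C1 drops to a single bond, and C2-C5 rises to a double bond. The reacting atoms form a ring of six atoms at the saddle point, which is endo, with the aldehyde's carbonyl group s-cis to the C3-C1 double bond, and the product is `CC1=C[C@H]2C[C@@H](C=O)[C@@H]1C2`.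

How high should the climb be? The forecaster reasoned that the methyl group, standing off the bond-forming ends, would enrich the diene and ease the step somewhat. It reasoned that the aldehyde group would polarise the alkene partner, and it expected a barrier typical of a moderately activated pair. For the energy of reaction the forecaster argued that two pi bonds would be traded for two sigma bonds, so the step should run strongly toward the product.

Before any number, what does it refer to? Here what follows is electronic energy at ωB97M-V/def2-TZVP on geometries from B3LYP-D3(BJ)/def2-SVP in the gas phase wherever nothing else is named, with each barrier counted from the separated molecules. The saddle point then stands at a barrier of 11.6 kcal/mol in electronic energy above the separated molecules at ωB97M-V/def2-TZVP//B3LYP-D3(BJ)/def2-SVP in the gas phase. On the height of that climb, the blind forecast of 16.0 kcal/mol for the barrier in electronic energy above the separated molecules at ωB97M-V/def2-TZVP//B3LYP-D3(BJ)/def2-SVP in the gas phase came out 4.4 kcal/mol too high. What of the energy released? The blind forecast of -31.0 kcal/mol for the reaction energy in electronic energy between the separate, relaxed molecules of the two sides at ωB97M-V/def2-TZVP//B3LYP-D3(BJ)/def2-SVP in the gas phase came out 1.5 kcal/mol too low, which counts as a hit.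

From where else can one count? The two partners form a complex on the way, and from that zero the calculation gives a barrier of 15.0 kcal/mol in electronic energy above the complex of the two partners at ωB97M-V/def2-TZVP//B3LYP-D3(BJ)/def2-SVP in the gas phase. How far apart do the two zeros lie at the geometry's own level? There, counted from the complex of the two partners the barrier in electronic energy at B3LYP-D3(BJ)/def2-SVP in the gas phase is 6.1 kcal/mol higher than counted from the separated molecules. One caution: in a basis of this size each partner borrows the other's basis functions once the two are close, which lowers the complex and the transition state by a few kcal/mol against the separated molecules (basis-set superposition).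

What does the choice of level do on the same geometries? Side by side, on the geometries optimised at B3LYP-D3(BJ)/def2-SVP, the saddle point's and those of the minima on both sides, the barrier in electronic energy above the separated molecules in the gas phase comes to 4.8 kcal/mol at B3LYP-D3(BJ)/def2-SVP, 4.5 kcal/mol at B3LYP-D3(BJ)/6-31G(d), 9.3 kcal/mol at B3LYP-D3(BJ)/def2-TZVP, 10.7 kcal/mol at M06-2X/def2-TZVP and 11.6 kcal/mol at ωB97M-V/def2-TZVP. Taken against the geometry's own level, going from B3LYP-D3(BJ)/def2-SVP to B3LYP-D3(BJ)/6-31G(d)//B3LYP-D3(BJ)/def2-SVP, in electronic energy in the gas phase, moves the barrier, counted from the separated molecules, by 0.2 kcal/mol, which counts as about the same. With the triple-zeta basis, going from B3LYP-D3(BJ)/def2-SVP to B3LYP-D3(BJ)/def2-TZVP//B3LYP-D3(BJ)/def2-SVP, in electronic energy in the gas phase, raises the barrier, counted from the separated molecules, by 4.5 kcal/mol. With the other functional, going from B3LYP-D3(BJ)/def2-SVP to M06-2X/def2-TZVP//B3LYP-D3(BJ)/def2-SVP, in electronic energy in the gas phase, raises the barrier, counted from the separated molecules, by 5.9 kcal/mol.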